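What a forecaster working from the drawn structures has before it is limited: the two molecules, the product, and the four bonds that change. It has no geometry of the saddle point and no energy. The whole step is `C[N:8]=[O:3].C/C=[CH:1]\[NH2:2]>>C/C=[CH:1]\[O:3][N:8](C)[NH2:2]`. For naming, partner A is `C/C=[CH:1]\[NH2:2]`, which bears C1 and N2, and partner B is `C[N:8]=[O:3]`, which bears O3 and N8. Read off the drawing, the amino nitrogen N2 is attached to the vinylic carbon C1, and in the product it sits on N8 while O3 has taken its place on C1. N8-N2 forms, C1-O3 forms, and N2-C1 breaks. The carbon-carbon double bond next to C1 is drawn the same on both sides of the arrow. At the transition state the reacting atoms C1, O3, N8 and N2 form a ring of four atoms.

From this the forecaster reasoned toward a barrier. It thought that an exchange of bonds within so small a ring between two closed-shell neutral molecules should be costly. The forecaster argued that some polar help could come from the lone pair on the amino nitrogen meeting the nitroso nitrogen, and it reasoned that this would weaken the bond from the vinylic carbon to nitrogen. The forecaster judged that the cleavage of this bond would nevertheless remain expensive. As to geometry, the forecaster pictured an exchange in which the new carbon-oxygen contact would still be stretched beyond its final length. The departing carbon-nitrogen bond was expected to be elongated from its value in the starting enamine. The forecaster assumed that making and breaking would each stand near their midpoint, and it concluded that the transition state should lie centrally between the two ends of the path.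

The calculation can now be followed item by item, beginning with the geometry. In the starting enamine the optimised structure has N2-C1 at 1.39 Å at the reactant end of the path, and at the saddle point the same bond appears as N2-C1 at 1.71 Å at the transition state. On this distance, the forecast of 1.85 Å for N2-C1 was 0.14 Å too long, which counts as a hit. The carbon-oxygen contact comes next. The computed saddle point shows C1-O3 at 1.83 Å, to be set against C1-O3 at 1.36 Å at the product end of the path. The blind forecast of 1.90 Å for C1-O3 at the transition state was 0.07 Å too long, which counts as a hit. The third bond of the ring is found as N8-N2 at 1.45 Å, against N8-N2 at 1.37 Å at the product end of the path.

How far each bond has come is a separate question from its length, and it needs a definition: the bond orders are of Wiberg's kind, in the IAO basis and the charges are IAO charges, at B3LYP-D3(BJ)/def2-SVP. By that measure N8-N2 has made 86% of its change in bond order at the transition state, whereas C1-O3 has made 47% of its change in bond order. For the breaking bond, N2-C1 has made 44% of its change in bond order. The ordering on the way through is stated by the calculation as follows: along the path C1-O3 lags behind N8-N2, and along the path C1-O3 and N2-C1 change together. Over the whole ring, on average the three forming and breaking bonds stand at 59% of their change in bond order at the transition state. Regarding the place of the saddle point on the path, the blind forecast that the transition state would be central holds: this is a central transition state.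

The movement of charge between the two molecules is also available. In the calculation partner A has given up 0.37 e of charge at the transition state. On the oxygen atom the analysis finds O3 with a charge of -0.24 e at the reactant end of the path and O3 with a charge of -0.49 e at the transition state.

There remains the energy, and its convention has to be fixed beforehand: the level is ωB97M-V/def2-TZVP//B3LYP-D3(BJ)/def2-SVP in the gas phase and the energies are given in electronic energy, unless something else is named; a barrier is counted from the separated molecules. Two other functionals were applied to the same geometries. One yields a barrier in electronic energy above the separated molecules at B3LYP-D3(BJ)/def2-SVP in the gas phase that comes to 58.7 kcal/mol. The other yields a barrier in electronic energy above the separated molecules at M06-2X/def2-TZVP//B3LYP-D3(BJ)/def2-SVP in the gas phase that comes to 59.5 kcal/mol. The reference treatment arrives at a barrier in electronic energy above the separated molecules at ωB97M-V/def2-TZVP//B3LYP-D3(BJ)/def2-SVP in the gas phase that comes to 59.4 kcal/mol. For the height of the step, the blind forecast of 48.0 kcal/mol for the barrier in electronic energy above the separated molecules at ωB97M-V/def2-TZVP//B3LYP-D3(BJ)/def2-SVP in the gas phase was 11.4 kcal/mol too low.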